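`O=c1o[cH:9][cH:8][cH:1][cH:4]1.[CH:2]#[CH:7]>>O=C1O[C@H:9]2[CH:8]=[CH:1][C@@H:4]1[CH:2]=[CH:7]2`

`O=c1o[cH:9][cH:8][cH:1][cH:4]1.c1csc([C:2]#[CH:7])c1>>O=C1O[C@@H:9]2[CH:8]=[CH:1][C@H:4]1[C:2](c1cccs1)=[CH:7]2`

As drawn, from left to right, either reaction is a Diels-Alder reaction of a 2-pyrone with an alkyne.

The single change between the two structures lies in the alkyne: the hydrogen member carries a hydrogen on C2, and the 2-thienyl member carries a 2-thienyl group there, a thiophene ring joined through the carbon next to its sulfur. In the hydrogen member the alkyne is ethyne. The pyrone is common to both members, a cyclic lactone in which the ring oxygen is bonded to the carbonyl carbon. Its diene runs through C4, C1, C8 and C9; C4 is bonded to the carbonyl carbon and C9 to the ring oxygen. In both reactions C4-C2 and C9-C7 form, and no bond breaks as drawn. C1-C8 rises to a double bond, C4-C1 and C8-C9 drop to single bonds, and C2-C7 is a triple bond in the alkyne and a double bond in the product. The varied group therefore sits directly on an atom that gains a bond, C2, which is bonded to C4 in the product; C7 bears a hydrogen in both members. Each product is a bridged bicyclic lactone with bridgeheads C4 and C9, linked by the lactone unit, by C1-C8 and by C2-C7.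

The numbers compared are electronic energies in the gas phase; one set of geometries, from B3LYP-D3(BJ)/def2-SVP, serves both levels; at 1.0 kcal/mol or less a gap counts as too close to call; a barrier means, for both members, the height above the separated molecules.

The hydrogen member's barrier stands at 26.2 kcal/mol and the 2-thienyl member's at 26.4 kcal/mol at B3LYP/def2-SVP, a gap of 0.2 kcal/mol: too close to call.

At B3LYP-D3(BJ)/def2-SVP, the hydrogen member has a barrier of 19.6 kcal/mol and the 2-thienyl member one of 17.3 kcal/mol: the two lie 2.3 kcal/mol apart, and the 2-thienyl member has the lower barrier.

Going from B3LYP/def2-SVP to B3LYP-D3(BJ)/def2-SVP, the barrier of the hydrogen member moves by -6.6 kcal/mol, that of the 2-thienyl member by -9.1 kcal/mol; with its sign, as the 2-thienyl member's barrier less the hydrogen member's, the gap reads +0.2 kcal/mol and then -2.3 kcal/mol: a move of 2.5 kcal/mol.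

With 533 pairs of 315 reactions of this class counted, a gap moves by 0.9 kcal/mol in the median where a barrier moves by 9.3 kcal/mol (sizes alone), and by 2.0 kcal/mol or less in eight pairs of ten; of the 329 pairs whose gap is called at B3LYP/def2-SVP, the order is kept at B3LYP-D3(BJ)/def2-SVP by 238, turned round by 6 and too close to call for 85; this pair is one of those counted.

Should a further pair of this class come up, the gap at B3LYP/def2-SVP stands for the gap at B3LYP-D3(BJ)/def2-SVP, give or take 2.0 kcal/mol in eight cases of ten; the barriers themselves move at least twice as far: 9.3 kcal/mol in the median against 0.9 kcal/mol; these numbers are on the change of level alone, not on how true either level is.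

The gap of this pair moves by 2.5 kcal/mol, which lies beyond the 2.0 kcal/mol of eight in ten; too close to call at B3LYP/def2-SVP, the pair's order is called at B3LYP-D3(BJ)/def2-SVP: the 2-thienyl member has the lower barrier.

How often such an estimate holds was counted on some computed cases of the class; for further cases it may hold less often.

On the same geometries the more reliable ωB97M-V/def2-TZVP gives barriers of 23.3 kcal/mol for the hydrogen member and 25.3 kcal/mol for the 2-thienyl member. By those values the hydrogen member has the lower barrier, the reverse of the order found above.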